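Which bonds change when these two molecules meet, and what sits on the reacting atoms?

Here is the step as drawn: `[CH:1]#[N+:5][O-:9].FC(F)(F)[C:7]#[N:4]>>FC(F)(F)[c:7]1[o:9][n:5][cH:1][n:4]1`. As drawn, from left to right, this step is a 1,3-dipolar cycloaddition of a nitrile oxide to a cyano group.

Begin with the reacting atoms. C1 carries one hydrogen and is joined to N5 by a triple bond. N5 bears the formal positive charge, and O9, bonded to N5, bears the formal negative charge. In the other molecule, C7 carries the trifluoromethyl group and is joined to N4 by a triple bond. Two bonds form: C1-N4 joins the carbon end of the nitrile oxide to the cyano nitrogen, and O9-C7 joins its oxygen to the cyano carbon. C1-N5 and N4-C7, each drawn triple in the reactants, stand as ring bonds in the product, a five-membered ring of C7, O9, N5, C1 and N4.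

The level is B3LYP-D3(BJ)/def2-SVP throughout, and the kind of energy is electronic; every structure stays as optimised in the gas phase; a solvent model changes the energy alone; as its zero a barrier has the separated molecules. From the gas phase to a conductor-like polarizable continuum model of toluene this step's barrier goes from 10.6 kcal/mol to 11.6 kcal/mol, a shift of +1.0 kcal/mol with the change of medium. Across the 66 steps counted in this class, the barrier shifts by a median of +2.0 kcal/mol, in eight of ten steps by +1.4 kcal/mol to +2.7 kcal/mol; this step is one of the counted; it lies below that span. When a further step of the class is taken up, the estimate of the barrier in the conductor-like model of toluene is the value in the gas phase plus 2.0 kcal/mol; the margin on that is 0.7 kcal/mol, the farthest that the span runs from its median; the margin is on the shift alone, not on how true the continuum model is. Carried out on this step, the rule gives 10.6 kcal/mol plus 2.0 kcal/mol, that is 12.6 kcal/mol, and the calculation in the conductor-like model of toluene has 11.6 kcal/mol; the gap, 1.0 kcal/mol, lies outside the margin; the barrier in the gas phase, left as it is, lies just as far from the value computed in the conductor-like model of toluene, 1.0 kcal/mol.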